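Which bonds have to be made and which broken in `C[C@H:6](CO[CH:9]=[O:5])[OH:4]>>C[C:6](CO[CH2:9][OH:5])=[O:4]`? Sorted by what happens to the bonds, this step stands with steps that start from one molecule, from two public data sets, recomputed alike, in which likewise a carbon-hydrogen bond forms, a hydrogen-oxygen bond forms, a carbon-hydrogen bond breaks, a hydrogen-oxygen bond breaks, a carbon-oxygen single bond becomes a double bond and a carbon-oxygen double bond becomes a single bond. The sorting looks at the changing bonds and at which of them share an atom, at nothing beyond in the molecule; the members hold up to 10 non-hydrogen atoms.

C9-H6 and O5-H4 have to be made, and C6-H6 and O4-H4 have to be broken. The reactant `C[C@@H:6]([OH:4])CO[CH:9]=[O:5]` is a formate ester of propane-1,2-diol, with the formyl group on the oxygen of the end carbon and a free secondary alcohol next door. C6 is the alcohol carbon and a stereocentre: it bears a methyl group, the methylene carbon that leads to the ester oxygen, H6 and O4, and O4 carries H4. C9 is the formyl carbon, bonded to its own hydrogen, the ester oxygen and O5. A chain of the methylene carbon and the ester oxygen links C6 to C9. In this one step H6 passes from C6 to C9, and H4 passes from O4 to O5. At the saddle point C6, H6, C9, O5, H4 and O4 form a ring of six atoms. In the product `C[C:6](=[O:4])CO[CH2:9][OH:5]`, C6-O4 has risen to a double bond, which makes C6 a ketone carbon with no stereocentre left. C9-O5 has dropped to a single bond, and C9 is now a hemiacetal carbon with two hydrogens, the former ester oxygen and a hydroxyl group.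

The geometries come from B3LYP-D3(BJ)/def2-SVP; the barriers, electronic energies in the gas phase, count from the minimum at the reactant end of the path. 56.6 kcal/mol at M06-2X/def2-TZVP, 55.9 kcal/mol at ωB97M-V/def2-TZVP: this step's barrier moves by -0.7 kcal/mol between the two. Of its class 80 steps are computed alike: for them that move has a median of -0.9 kcal/mol, and eight of ten lie between -1.5 kcal/mol and -0.3 kcal/mol: this step lies inside that span. Take the barrier at M06-2X/def2-TZVP of a next step computed alike and add the median of its class; the barrier at ωB97M-V/def2-TZVP should lie within 0.6 kcal/mol of that: eight of ten or more of the counted steps lay inside. Left as it stands, this step's 56.6 kcal/mol at M06-2X/def2-TZVP lies 0.7 kcal/mol from its barrier at ωB97M-V/def2-TZVP; with the median added the sum reads 55.7 kcal/mol and misses by 0.2 kcal/mol: within the allowance. The 80 steps counted include this step.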